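In `C[C@@H:3]([C:6]#N)[C@@H:5](N)[NH:4]N` the two central carbons each carry a group that leaves. C3 bears a methyl group, a hydrogen and the cyano group, whose carbon is C6. Its neighbour C5 bears an amino group, a hydrogen and a hydrazinyl group, attached through N4. The products are `C/[CH:3]=[CH:5]/N` and `N#[C:6][NH:4]N`. Reading one side against the other gives the bookkeeping of the step. The bond C3-C6 breaks, so the cyano group departs from its carbon. The bond C5-N4 breaks, so the hydrazinyl group departs from the neighbouring carbon. The bond N4-C6 forms, and this joins the two departing groups into the second product. The bond C5-C3 rises to a double bond, and this leaves an alkene that keeps the methyl group at one end and the amino group at the other. The four reacting atoms, C3, C5, N4 and C6, form a ring of four atoms at the saddle point.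

The saddle point and the minima on either side of it were optimised at B3LYP-D3(BJ)/def2-SVP in the gas phase. Every other level discussed below enters as a single point on those geometries. What this case can show is therefore narrow. How high is the climb to a saddle point where two bonds are given up and one is made? By how much does that number move when the level is changed and the structures are kept? And what is the share of the dispersion term in it?

A convention is needed before any energy is quoted: unless something else is named, an energy here is an electronic energy at B3LYP-D3(BJ)/def2-SVP in the gas phase, and a barrier is counted from the minimum at the reactant end of the path.

The dispersion term is taken by itself: at B3LYP-D3(BJ)/def2-SVP, in electronic energy, the D3(BJ) dispersion term moves the barrier, counted from the minimum at the reactant end of the path, by 0.1 kcal/mol, which counts as about the same. Next come the two levels with the triple-zeta basis set. According to the calculation, in electronic energy in the gas phase, the change from B3LYP-D3(BJ)/def2-SVP to M06-2X/def2-TZVP//B3LYP-D3(BJ)/def2-SVP raises the barrier, counted from the minimum at the reactant end of the path, by 8.9 kcal/mol. For the remaining level the calculation finds that in electronic energy in the gas phase, the change from B3LYP-D3(BJ)/def2-SVP to ωB97M-V/def2-TZVP//B3LYP-D3(BJ)/def2-SVP raises the barrier, counted from the minimum at the reactant end of the path, by 7.6 kcal/mol.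

These shifts belong to this one saddle point and these levels, and the case gives no ground for ranking them. The barriers themselves can now be set side by side in the same order of levels: the calculation gives that, with the saddle point and the minima on both sides kept as optimised at B3LYP-D3(BJ)/def2-SVP, the barrier in electronic energy above the minimum at the reactant end of the path in the gas phase comes to 59.8 kcal/mol at B3LYP-D3(BJ)/def2-SVP, 59.7 kcal/mol at B3LYP/def2-SVP, 68.7 kcal/mol at M06-2X/def2-TZVP and 67.5 kcal/mol at ωB97M-V/def2-TZVP.

The reaction energies are a separate matter, counted between the two end minima of the path. At the geometry's own level the calculation gives a reaction energy of 14.8 kcal/mol in electronic energy between the minima at the two ends of the path at B3LYP-D3(BJ)/def2-SVP in the gas phase. With the dispersion term left out it gives a reaction energy of 12.4 kcal/mol in electronic energy between the minima at the two ends of the path at B3LYP/def2-SVP//B3LYP-D3(BJ)/def2-SVP in the gas phase. The next level gives a reaction energy of 19.5 kcal/mol in electronic energy between the minima at the two ends of the path at M06-2X/def2-TZVP//B3LYP-D3(BJ)/def2-SVP in the gas phase. The remaining level gives a reaction energy of 20.0 kcal/mol in electronic energy between the minima at the two ends of the path at ωB97M-V/def2-TZVP//B3LYP-D3(BJ)/def2-SVP in the gas phase.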